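The bonds to make and break stand in the labelled drawing, `N[O:3]/[CH:8]=[C:2](/N)[CH:4]=O>>N[C:2]#[CH:8].N[O:3][CH:4]=O`: C4-O3 has to be made, C2-C4 and C8-O3 have to be broken. The steps classed with this one are steps that start from one molecule, taken from a public data set and computed anew; they share one pattern of bonds with it: a carbon-oxygen bond forms, a carbon-carbon bond breaks, a carbon-oxygen bond breaks and a carbon-carbon double bond becomes a triple bond. Of a structure only the changing bonds, and which of them have an atom in common, decide on membership; 10 non-hydrogen atoms is the largest member's size.

The starting material is a small open-chain alkene, with C2 and C8 as its double-bonded carbons. C8 carries one hydrogen and O3, and O3 in turn carries an amino group, which makes this substituent an aminooxy group on an alkene carbon. C2 carries a second amino group and the formyl carbon C4, which holds a hydrogen and a doubly bonded oxygen. As drawn, O3 on C8 and C4 on C2 stand on the same side of the double bond, and the amino group on C2 stands across from O3. At the saddle point, O3, C8, C2 and C4 form a ring of four atoms. Two molecules come out of the step. One is an alkyne bearing an amino group: C2-C8 rises to a triple bond, with the amino group on C2 and a hydrogen on C8. The other is a formyl group on the oxygen of hydroxylamine: C4 now bears O3 in place of C2, beside its hydrogen and its carbonyl oxygen.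

The two barriers are taken from the minimum at the reactant end of the path; one level serves throughout, B3LYP-D3(BJ)/def2-SVP in the gas phase, for geometries and harmonic frequencies too; in this class one molecule passes through the saddle point. To the electronic barrier is added the change in zero-point energy, the energy that a molecule's vibrations keep even at absolute zero. This step's barrier is 70.3 kcal/mol in electronic energy and 67.5 kcal/mol with zero-point energy: a correction of -2.8 kcal/mol. In the 78 steps counted for this class the median correction is -3.4 kcal/mol, four in five from -4.2 kcal/mol to -2.4 kcal/mol; this step's correction lies inside that range. With 3.4 kcal/mol taken off, the electronic barrier met the barrier with zero-point energy within 1.0 kcal/mol in at least four of five counted steps; the same serves for a further step of the class. What the median correction gives here, 66.9 kcal/mol, misses the computed 67.5 kcal/mol by 0.6 kcal/mol: inside the margin.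

How often such an estimate holds was counted on some computed cases of the class; for further cases it may hold less often.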